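`C1N(C(=O)C(=O)c2c3c([nH]c2)[c:5](ncc3OC)[Cl:2])C[C@@H]2[C@H]1CN(C(c1ccccc1)=O)C2.C1[NH:6]CCC1`

Two bonds concern you here, C5-N6 and C5-Cl2, in this reaction: `C1N(C(=O)C(=O)c2c3c([nH]c2)[c:5](ncc3OC)[Cl:2])C[C@@H]2[C@H]1CN(C(c1ccccc1)=O)C2.C1[NH:6]CCC1>>C1[C@@H]2[C@@H](CN(C2)C(c2ccccc2)=O)CN1C(C(c1c[nH]c2[c:5]([NH+:6]3CCCC3)ncc(c12)OC)=O)=O.[Cl-:2]`. C5-N6 forms and C5-Cl2 breaks. In kind, the step is an attack of a neutral amine on a heteroaryl carbon that carries chlorine. In the reactants C5 is a ring carbon bearing Cl2, and N6 is the neutral nitrogen of the pyrrolidine, with its one hydrogen. In the products N6 is bonded to C5, keeps that hydrogen and carries a positive formal charge, and chlorine has become chloride, a separate anion.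

So how high is the barrier of this step? Which kind of energy do you quote it in, and from where do you count it? Take these questions one at a time, and fix the convention: values are gas-phase electronic energy, counted from the separate molecules, if nothing else is said. Energies and geometries were computed with a neural network potential named OrbMol v2.

What does the bare electronic energy say? In the calculation the step has a 23.0 kcal/mol barrier, in electronic energy, above the separate molecules. One starting conformer stands behind the barrier.

Now turn to the next kind of energy. What happens at the free energy? In free energy (1 atm, 298 K, Grimme's treatment of low modes), the barrier counted from the isolated molecules lies 14.5 kcal/mol higher than in electronic energy. What is that treatment of low modes? It treats each vibration as a blend of an oscillator and a free rotor, closer to the rotor the softer the vibration, while every other term of the vibration keeps the plain oscillator form. This kind of energy puts before you a 37.5 kcal/mol barrier, in free energy, above the separate molecules.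

Next, the zero of the count. You have two partners here, the substrate and the pyrrolidine. Do you count from the two molecules apart, or from the pair they form with each other? Counting from the complex of the two partners instead of the isolated molecules puts 8.3 kcal/mol on the electronic barrier. That second count comes out as a 31.3 kcal/mol barrier, in electronic energy, above the two partners' complex. In free energy the same count comes out as a 32.7 kcal/mol barrier, in free energy, above the complex of the two partners.

And where does the step lead? The computation finds a reaction energy of -22.1 kcal/mol, in electronic energy, from the first minimum to the last, the products lying together as an ion pair (the zero here is the complex, not the separate molecules). The potential approximates ωB97M-V with def2-TZVPD. To agree with DFT on steps of this kind, the energy of the saddle point was lowered by three tenths of a kcal/mol.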